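Two neighbouring carbons, each with an oxygen on it, are what to look at in this step: `C[O:2][C:4](C)(O)[C:1](C)(C)[OH:7]>>C[O:2][C:1](C)(C)[C:4](C)(O)[OH:7]`. Two carbon-oxygen bonds form and two carbon-oxygen bonds break: this pattern the step shares with the other members of its class, steps that start from one molecule, all from two public data sets, all recomputed alike. The class takes in which changing bonds share an atom and leaves out all else in a structure; in size the members go up to 9 non-hydrogen atoms. C4 bears the methoxy oxygen O2, a methyl group and an unlabelled hydroxyl group. C1, its neighbour, bears two methyl groups and the hydroxyl oxygen O7. Neither carbon carries a hydrogen, and the reactant `C[O:2][C:4](C)(O)[C:1](C)(C)[OH:7]` is an open-chain molecule with no ring as drawn. The whole change happens inside this one molecule, with no partner and no added reagent in the drawing. Each carbon holds one reacting oxygen, O2 on C4 and O7 on C1, and the two oxygens trade places across the pair of carbons. C4-O2 breaks and C1-O2 forms, which carries the methoxy group over to C1. C1-O7 breaks and C4-O7 forms, which carries the hydroxyl group over to C4. At the saddle point C1, C4, O2 and O7 make up a ring of four atoms. The product `C[O:2][C:1](C)(C)[C:4](C)(O)[OH:7]` is an isomer of the reactant: C1 now bears the methoxy group along with its two methyl groups, and C4 now bears two hydroxyl groups along with its methyl group. On geometries from B3LYP-D3(BJ)/def2-SVP throughout: electronic energies in the gas phase, with barriers from the minimum at the reactant end of the path. 88.8 kcal/mol at M06-2X/def2-TZVP, 82.5 kcal/mol at ωB97M-V/def2-TZVP: this step's barrier moves by -6.3 kcal/mol between the two. Among the 127 steps of its class computed alike the median move is -5.4 kcal/mol; between -6.3 kcal/mol and -3.8 kcal/mol lie eight of ten: this step lies at the lower edge of that span. The barrier at ωB97M-V/def2-TZVP of a next step computed alike is estimated by its barrier at M06-2X/def2-TZVP with the class's median added, give or take 1.6 kcal/mol: it held in eight of ten or more of these steps. Left as it stands, this step's 88.8 kcal/mol at M06-2X/def2-TZVP lies 6.3 kcal/mol from its barrier at ωB97M-V/def2-TZVP; once the median is added the distance is 0.9 kcal/mol (the sum: 83.4 kcal/mol): within the allowance. This step is one of the 127 steps counted.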